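Notes to self, for the chlorine case. What sits on the reacting carbons in `Cl/[CH:4]=[CH:1]\[CH:6]=[CH2:9].[CH2:8]=[CH2:3]>>Cl[C@@H:4]1[CH:1]=[CH:6][CH2:9][CH2:8][CH2:3]1`: C4 carries the chlorine and one hydrogen, C9 is a bare methylene end of the chain, and C8 and C3, the two carbons of `[CH2:8]=[CH2:3]`, are methylene ends with nothing else on them. C1 and C6 stand between C4 and C9 in the chain and carry only hydrogen. Reading across the arrow, C9-C8 and C4-C3 are the two new bonds, and they close a six-membered ring in `Cl[C@@H:4]1[CH:1]=[CH:6][CH2:9][CH2:8][CH2:3]1`, with the chlorine on C4 as its one substituent. In the drawing, C1-C4 drops to a single bond, C9-C6 drops to a single bond, C8-C3 drops to a single bond, and C6-C1 rises to a double bond. As drawn, from left to right, this step is a Diels-Alder reaction.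

At the saddle point the reacting atoms form a ring of six atoms. That saddle point and the minima on both sides were optimised at B3LYP-D3(BJ)/def2-SVP, and every other level in these notes is a single point on those geometries. How high is the barrier at that level, and what is the reaction energy? What does each of the other levels give, and how far is its barrier from the first one? The level is B3LYP-D3(BJ)/def2-SVP in the gas phase, the energies are given in electronic energy and a barrier is counted from the separated molecules, unless something else is named.

The step has a barrier that comes to 20.6 kcal/mol above the separated molecules, in electronic energy at B3LYP-D3(BJ)/def2-SVP in the gas phase. Its other number is a reaction energy that comes to -49.3 kcal/mol between the separate, relaxed molecules of the two sides, in electronic energy at B3LYP-D3(BJ)/def2-SVP in the gas phase.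

Now one change at a time. Take away the dispersion term, and the calculation has a barrier that comes to 28.7 kcal/mol above the separated molecules, in electronic energy at B3LYP/def2-SVP//B3LYP-D3(BJ)/def2-SVP in the gas phase. The same single point has a reaction energy that comes to -42.9 kcal/mol between the separate, relaxed molecules of the two sides, in electronic energy at B3LYP/def2-SVP//B3LYP-D3(BJ)/def2-SVP in the gas phase. At B3LYP-D3(BJ)/def2-SVP, in electronic energy, the D3(BJ) dispersion term lowers the barrier, counted from the separated molecules, by 8.1 kcal/mol.

Next, keep the dispersion term and change the basis set: this single point comes out with a barrier that comes to 20.5 kcal/mol above the separated molecules, in electronic energy at B3LYP-D3(BJ)/6-31G(d)//B3LYP-D3(BJ)/def2-SVP in the gas phase. Beside it stands a reaction energy that comes to -50.6 kcal/mol between the separate, relaxed molecules of the two sides, in electronic energy at B3LYP-D3(BJ)/6-31G(d)//B3LYP-D3(BJ)/def2-SVP in the gas phase. From B3LYP-D3(BJ)/def2-SVP to B3LYP-D3(BJ)/6-31G(d)//B3LYP-D3(BJ)/def2-SVP the barrier, counted from the separated molecules, moves by 0.1 kcal/mol: the two values count as about the same; both barriers are in electronic energy in the gas phase.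

The third single point changes functional and basis set at once and has a barrier that comes to 21.5 kcal/mol above the separated molecules, in electronic energy at PBE0-D3(BJ)/def2-TZVP//B3LYP-D3(BJ)/def2-SVP in the gas phase. Its reaction side is a reaction energy that comes to -53.2 kcal/mol between the separate, relaxed molecules of the two sides, in electronic energy at PBE0-D3(BJ)/def2-TZVP//B3LYP-D3(BJ)/def2-SVP in the gas phase. From B3LYP-D3(BJ)/def2-SVP to PBE0-D3(BJ)/def2-TZVP//B3LYP-D3(BJ)/def2-SVP the barrier, counted from the separated molecules, moves by 0.9 kcal/mol: the two values count as about the same; both barriers are in electronic energy in the gas phase.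

The fourth single point brings another functional, and the calculation has a barrier that comes to 28.3 kcal/mol above the separated molecules, in electronic energy at ωB97X-D/def2-TZVP//B3LYP-D3(BJ)/def2-SVP in the gas phase. With it comes a reaction energy that comes to -49.2 kcal/mol between the separate, relaxed molecules of the two sides, in electronic energy at ωB97X-D/def2-TZVP//B3LYP-D3(BJ)/def2-SVP in the gas phase. From B3LYP-D3(BJ)/def2-SVP to ωB97X-D/def2-TZVP//B3LYP-D3(BJ)/def2-SVP the barrier, counted from the separated molecules, rises by 7.7 kcal/mol; both barriers are in electronic energy in the gas phase.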